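How high is the barrier for `c1ccc([B:9](c2ccccc2)[CH2:2][C:1]#[N:6])cc1>>c1ccc([B:9](c2ccccc2)[N:6]=[C:1]=[CH2:2])cc1`, and what does its transition state look like?

Seeing only these structures, the forecaster thought of one cyclic rearrangement of B9, C2, C1 and N6 with no outside reagent. The step drawn here, read from left to right, is a 1,3 shift of boron from carbon to nitrogen in alpha-boryl nitriles.

Let us read the two drawings slowly. On the left, B9 carries two phenyl rings and the methylene carbon C2, and C2 is joined to C1 of the cyano group, whose other atom is N6. On the right, B9 carries the same two phenyl rings and N6, and N6, C1 and C2 form a chain with two double bonds. B9-C2 breaks and B9-N6 forms. C2-C1 rises to a double bond, and C1-N6 is drawn triple on the left and double on the right.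

What should such a move cost, and where should its transition state lie? The forecaster reasoned that the empty p orbital on boron would make the migration plausible. It reasoned that the lone pair on N6 could begin donating into boron with B9-C2 still largely intact. The forecaster concluded that bond making and bond breaking would overlap and would not run in separate stages. As B9-C2 lengthens, negative charge developing on C2 should spread onto the cyano group, and that should lower the cost of the breaking bond. The forecaster assumed that the two phenyl rings would act as spectators. The main penalty, it argued, would come from bending the linear cyano unit so that N6 could reach boron with C2 still attached. The forecaster judged that this bending would be what fixes the height of the barrier.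

For the geometry of the transition state, B9-C2 should be stretched beyond its normal length and should still be unbroken. B9-N6 should already be substantially formed. The forecaster pictured reactant and product as neutral isomers of comparable stability. It inferred that the transition state should be central, since the bonding change would be shared between both bonds.

Now we can turn to the calculation and take its results one at a time. Energies are given in free energy (harmonic, 1 atm) at ωB97M-V/def2-TZVP//B3LYP-D3(BJ)/def2-SVP in the gas phase and a barrier is counted from the minimum at the reactant end of the path, unless something else is named. For this shift of boron, the computed path has a 27.5 kcal/mol barrier in free energy (harmonic, 1 atm) above the minimum at the reactant end of the path at ωB97M-V/def2-TZVP//B3LYP-D3(BJ)/def2-SVP in the gas phase. The blind forecast of 24.0 kcal/mol for the barrier in free energy (harmonic, 1 atm) above the minimum at the reactant end of the path at ωB97M-V/def2-TZVP//B3LYP-D3(BJ)/def2-SVP in the gas phase was 3.5 kcal/mol too low. The step as a whole carries a reaction energy that comes to -0.1 kcal/mol in free energy (harmonic, 1 atm) between the minima at the two ends of the path at ωB97M-V/def2-TZVP//B3LYP-D3(BJ)/def2-SVP in the gas phase.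

Next, look at the saddle point itself, which has a single imaginary frequency of 285i cm-1. Of the stretching of the two forming and breaking bonds in the imaginary mode, B9-C2 makes up 77%.

Take the bond that breaks. The reactant has B9-C2 measuring 1.61 Å at the reactant end of the path, and the optimised saddle point has B9-C2 measuring 2.04 Å at the transition state. The forecast of 2.05 Å for B9-C2 was 0.01 Å too long, which counts as a hit.

The new bond comes next. The product has B9-N6 measuring 1.41 Å at the product end of the path, and the saddle point has B9-N6 measuring 1.72 Å at the transition state. The forecast of 1.85 Å for B9-N6 was 0.13 Å too long, which counts as a hit.

Lengths give only part of the answer to your second question, so let us also count electrons between the atoms. The charges are IAO charges and the bond orders are of Wiberg's kind, in the IAO basis, at B3LYP-D3(BJ)/def2-SVP. The two bonds to boron show a bond order of 0.59 for B9-N6 at the transition state and a bond order of 0.45 for B9-C2. Along the chain of carbon and nitrogen, the computed structure shows a bond order of 1.37 for C2-C1 and a bond order of 2.21 for C1-N6.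

How far have the bonds to boron come? B9-N6 has made 47% of its change in bond order, and B9-C2 has made 58% of its change in bond order. The two forming and breaking bonds have made 52% of their change in bond order on average. The same structure has a synchronicity of 0.89 at the transition state. Along the path the bonds change in one stage. The blind forecast that the transition state would be central holds: the transition state is central.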